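Start with the groups on the drawing, `CC(=O)[C:2]1=[CH:1][C@@H:8](C)[S:9](=O)(=O)[CH2:6]1>>CC(=O)[C:2](/[CH:1]=[CH:8]\C)=[CH2:6].O=[S:9]=O`. An acetyl group sits on C2, which is double-bonded to C1, and C1 carries one hydrogen. S9 carries two oxygens and has a carbon on each side: C8, which bears a methyl group and one hydrogen and is drawn with a fixed configuration, and C6, which bears two hydrogens and is joined to C2. The starting material is a five-membered ring of one sulfur atom and four carbon atoms. In the reaction the sulfur leaves that ring: C8-S9 breaks and C6-S9 breaks, and S9 goes off with its two oxygens as sulfur dioxide. C1-C2 drops to a single bond, C8-C1 rises to a double bond and C2-C6 rises to a double bond. The organic product is an open chain in which C6 is now a methylene end and C8 bears its methyl group on a new double bond drawn in the (Z) form, with the stereocentre at C8 gone.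

Of this reaction's class 35 reactions are computed by us and summarised on a card (the numbers of one class's reactions, counted together); each is, as drawn, a cheletropic loss of sulfur dioxide from a 3-sulfolene to a diene; without exception they start from a 3-sulfolene with a methyl group on a saturated ring carbon and a group on a double-bond carbon; the card takes, of each reaction, the path that forms the new stereogenic double bond in the (Z) form. The card's members are told apart by the group on the double-bond carbon farther from the methyl group; no other drawn feature differs among them. The level is ωB97M-V/def2-TZVP//B3LYP-D3(BJ)/def2-SVP in the gas phase, the energies are electronic, and a barrier counts from the minimum at the reactant end of the path. On the card the middle eight tenths of the barriers run from 36.5 kcal/mol to 39.0 kcal/mol, around a median of 37.7 kcal/mol. The card checks itself: one member is left out and estimated by the median of the rest, and so each in turn; the mean miss is 0.9 kcal/mol, and 94% of the members are met within two kcal/mol. For this reaction the estimate, the median of the other members, is 37.7 kcal/mol. The calculation on this reaction itself puts the barrier at 36.7 kcal/mol. That lies inside the span of the card's middle eight tenths. The estimate is 1.0 kcal/mol too high; this miss is about as large as the card's mean error, 0.9 kcal/mol. The card tells the two breaking bonds by their length: in each of its reactions the shorter one and the longer one; at the saddle point, eight of ten of the card's reactions show the shorter breaking bond (C6-S9 here) at 2.16 Å to 2.30 Å; estimate 2.24 Å, calculation 2.23 Å; eight of ten of the card's reactions show the longer breaking bond (C8-S9 here) at 2.42 Å to 2.52 Å; estimate 2.46 Å, calculation 2.48 Å.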